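The bonds to be made in `C/[N+:4]([CH2-:6])=[CH:9]/[C:1](C)=O.CO/[CH:2]=[CH:5]/C>>CO[C@@H:2]1[CH2:6][N:4](C)[C@@H:9]([C:1](C)=O)[C@H:5]1C` are C9-C5 and C6-C2.

As drawn, from left to right, this step is a 1,3-dipolar cycloaddition of an azomethine ylide to an alkene.

What gives way as they form? C5-C2 drops to a single bond, and N4 gives up its double bond to C9, which is a single bond in the product.

What is the ylide here? In the species on the left, N4 bears the formal positive charge and a methyl group. It is joined to C6, a methylene end with the formal negative charge, and by the double bond to C9. C9 bears one hydrogen and C1, the carbonyl carbon of an acetyl group.

What is the alkene? Its double bond joins C2, which bears a methoxy group and one hydrogen, to C5, which bears a methyl group and one hydrogen.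

Which atom meets which? The methylene end C6 bonds to the methoxy-bearing C2, and C9 bonds to the methyl-bearing C5.

What is new in the product? A five-membered ring of N4, C6, C2, C5 and C9 has closed. N4 is now a neutral ring nitrogen, C6 a ring methylene, and C2, C5 and C9 are stereocentres as drawn.

Both barriers start from the separated molecules; B3LYP-D3(BJ)/def2-SVP, gas phase, is the level of geometries, harmonic frequencies and energies alike; in this class two molecules meet at the saddle point. To the electronic barrier is added the change in zero-point energy, the energy that a molecule's vibrations keep even at absolute zero. A correction of +0.8 kcal/mol leads from this step's barrier of 5.0 kcal/mol in electronic energy to 5.8 kcal/mol with zero-point energy. With 170 of the class's steps counted the median correction is +1.5 kcal/mol; four in five range from +1.1 kcal/mol to +1.9 kcal/mol; the step told here lies under that range. Once 1.5 kcal/mol was added, the electronic barrier came within the margin, 0.4 kcal/mol, of the barrier with zero-point energy in at least four of five counted steps; estimate a further step likewise. Here: 6.5 kcal/mol by the sum, 5.8 kcal/mol by the calculation: 0.7 kcal/mol apart, outside the margin.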